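`CC[C@@:1]1(c2ccc(Br)cc2)[CH2:5][C:2](=O)[O:9]1>>CC[C:1](c1ccc(Br)cc1)=[CH2:5].O=[C:2]=[O:9]`

`CC[C@@:1]1(C2CC2)[CH2:5][C:2](=O)[O:9]1>>CC[C:1](C1CC1)=[CH2:5].O=[C:2]=[O:9]`

The two reactions drawn here belong to one class: read from left to right, each is a loss of carbon dioxide from a beta-lactone ([2+2] cycloreversion to an alkene).

One group is swapped between the two structures: the 4-bromophenyl member carries a 4-bromophenyl group, and the cyclopropyl member carries a cyclopropyl group at that same spot. The rest of the drawing is identical. The 4-bromophenyl group is a benzene ring with bromine opposite the point of attachment. The cyclopropyl group is a three-membered carbon ring joined through one of its carbons. Each starting molecule is a beta-lactone: a four-membered ring of three carbons and one oxygen, with a carbonyl on one ring carbon. Around the ring the atoms run C1, C5, C2, O9: C1 is the quaternary carbon, C5 the ring methylene, C2 the carbonyl carbon and O9 the ring oxygen. C1 also bears an ethyl group in both members. The changed group sits directly on C1, an atom that gives up its bond to O9.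

In each reaction C5-C2 breaks and C1-O9 breaks. No new bond forms between separate atoms. C5-C1 rises to a double bond. O9-C2 rises to a double bond. The products are an alkene, with the ethyl group and the changed group on C1 and a methylene end at C5, and carbon dioxide, built from C2, O9 and the carbonyl oxygen.

A gap is called only where it is larger than 1.0 kcal/mol; the level and the medium stay the same throughout: B3LYP-D3(BJ)/def2-SVP, in the gas phase; the two barriers have one kind of zero: the reactant at its lowest located minimum; the geometries come from B3LYP-D3(BJ)/def2-SVP for both kinds of energy, the harmonic frequencies from the same level; the free energies are for 298.15 K, each molecule taken as an ideal gas at 1 atm.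

The 4-bromophenyl member's barrier stands at 31.8 kcal/mol and the cyclopropyl member's at 31.4 kcal/mol in electronic energy: 0.4 kcal/mol apart, and so too close to call.

In free energy the calculation gives 29.3 kcal/mol for the 4-bromophenyl member and 28.1 kcal/mol for the cyclopropyl member; the cyclopropyl member's is the lower by 1.2 kcal/mol.

The 4-bromophenyl member's barrier moves by -2.5 kcal/mol from electronic energy to free energy, the cyclopropyl member's by -3.3 kcal/mol: the gap (the cyclopropyl member's barrier less the 4-bromophenyl member's) goes from -0.4 kcal/mol to -1.2 kcal/mol and so moves by 0.8 kcal/mol.

Among 196 counted pairs that 106 reactions of the class form, barriers move by 3.1 kcal/mol in the median, gaps by 0.3 kcal/mol, each taken without its sign; in eight of ten pairs the gap moves by 0.7 kcal/mol at most; 151 of the pairs have a gap that is called in electronic energy: in free energy the order is kept in 142 of these, turned round in none and too close to call in 9; the count holds this pair too.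

Should a further pair of this class come up, take the gap in electronic energy as the estimate of the gap in free energy, usually to within 0.7 kcal/mol; a single barrier is another matter: its median move, 3.1 kcal/mol, is at least twice the gap's, 0.3 kcal/mol; how true the harmonic treatment is lies outside these numbers.

This pair's gap moves by 0.8 kcal/mol, beyond the 0.7 kcal/mol that eight of ten keep; too close to call in electronic energy, the pair's order is called in free energy: the cyclopropyl member has the lower barrier.

How often such an estimate holds was counted on some computed cases of the class; for further cases it may hold less often.

Outside that comparison, on the same geometries, the more reliable ωB97M-V/def2-TZVP gives electronic barriers of 38.8 kcal/mol for the 4-bromophenyl member and 35.6 kcal/mol for the cyclopropyl member. By those values the cyclopropyl member has the lower barrier.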